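Start with what the drawing of `N[C:4](=[O:6])[C:1](N)(N)[C:2](N)=O` shows. C1 is a carbon with four substituents: two amino groups and two primary amide groups, one attached through C4 and one through C2. O6 is the carbonyl oxygen on C4, so it sits two bonds away from C1 and three from C2. Each amide carbon also carries its own amino group.

The product `N[C:4]([O:6][C:2](N)=O)=[C:1](N)N` has the same atoms in a different order. The amide carbon C2 has left C1 and now hangs on O6. To get there, C1-C2 breaks and C2-O6 forms. As drawn, C4-O6 drops to a single bond and C1-C4 rises to a double bond. What comes out is an alkene whose C1 end keeps its two amino groups, while the C4 end holds an amino group and the oxygen that now bears the migrated group.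

The whole reaction is `N[C:4](=[O:6])[C:1](N)(N)[C:2](N)=O>>N[C:4]([O:6][C:2](N)=O)=[C:1](N)N`. At the saddle point the reacting atoms C1, C2, O6 and C4 form a ring of four atoms. All geometries were optimised at B3LYP-D3(BJ)/def2-SVP, and the other two levels are energies evaluated on those structures.

Two questions are open for a chemist who wants to quote a number. How high is the climb for moving a whole amide group from carbon to oxygen through that ring? And how much does the answer depend on the level named beside it?

A word on conventions comes before the values: energies are given in electronic energy at B3LYP-D3(BJ)/def2-SVP in the gas phase, unless something else is named, and a barrier is counted from the minimum at the reactant end of the path.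

For the climb itself, the barrier in electronic energy above the minimum at the reactant end of the path in the gas phase, always with the saddle point and the minima on both sides as optimised at B3LYP-D3(BJ)/def2-SVP, comes to 66.8 kcal/mol at B3LYP-D3(BJ)/def2-SVP, 66.1 kcal/mol at B3LYP/def2-SVP and 67.4 kcal/mol at M06-2X/def2-TZVP.

Next comes the energy of the product side. The geometry's own level yields a reaction energy of 29.5 kcal/mol in electronic energy between the minima at the two ends of the path at B3LYP-D3(BJ)/def2-SVP in the gas phase. Leaving the geometries as they are, the second level has a reaction energy of 27.8 kcal/mol in electronic energy between the minima at the two ends of the path at B3LYP/def2-SVP//B3LYP-D3(BJ)/def2-SVP in the gas phase. The third level returns a reaction energy of 25.8 kcal/mol in electronic energy between the minima at the two ends of the path at M06-2X/def2-TZVP//B3LYP-D3(BJ)/def2-SVP in the gas phase.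

Now the differences in the barrier, level by level. Set against B3LYP-D3(BJ)/def2-SVP, B3LYP/def2-SVP//B3LYP-D3(BJ)/def2-SVP moves the barrier, counted from the minimum at the reactant end of the path, by 0.8 kcal/mol, which counts as about the same, both in electronic energy in the gas phase. Set against B3LYP-D3(BJ)/def2-SVP, M06-2X/def2-TZVP//B3LYP-D3(BJ)/def2-SVP moves the barrier, counted from the minimum at the reactant end of the path, by 0.6 kcal/mol, which counts as about the same, both in electronic energy in the gas phase.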